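Take the groups around the reacting atoms in this drawing: `n1cn(c2nc(nc(c21)NCC1CC1)N)/C=C1/C[C@@H]1[CH2:7]O.O=C1c2c(C([N:5]1[O:1])=O)cccc2>>c12ncn(c1nc(nc2NCC1CC1)N)/C=C1/C[C@@H]1[CH:7]O.[N:5]1([OH:1])C(c2ccccc2C1=O)=O`. What sits on them? C7 carries a hydroxyl group and H7. O1 sits on N5, and N5 stands between two carbonyl groups. The substrate also holds a three-membered ring with an exocyclic double bond. C7 is bonded to one carbon of that ring. What has to change? H7-O1 forms and C7-H7 breaks. As drawn, the step is a hydrogen atom transfer to the phthalimide N-oxyl radical.

What would you expect from these structures alone? The forecaster had the structures, the bonds that change, the method and what was asked, and no number. The forecaster reasoned that the lone pair of the hydroxyl oxygen would stabilise the carbon radical left at C7. It expected the strongly electrophilic oxyl radical to be a good polar match for a hydridic H7. The forecaster thought that this match would keep the intrinsic barrier moderate. It expected the free energy barrier to lie slightly above the electronic barrier, because the transition state would be more ordered. The forecaster judged that H7-O1 would be fairly weak for its kind, because the oxyl radical would be stabilised. It thought that C7-H7 would be somewhat stronger. The forecaster concluded that the transition state should lie a little late, with H7 past the midpoint toward O1. It reasoned that H7-O1 should be the shorter distance there, because a bond from oxygen to hydrogen would be intrinsically shorter than one from carbon to hydrogen.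

Now the geometry. For scale, take C7-H7 at 1.09 Å at the start of the path and H7-O1 at 0.98 Å at the path's end. And at the transition state? The optimised structure shows lengths of 1.26 Å for H7-O1 and 1.31 Å for C7-H7 at the saddle. On the oxygen side, the guess of 1.20 Å for H7-O1 is 0.06 Å shorter than the calculated value. The guess of 1.30 Å for C7-H7 is 0.01 Å shorter than the calculated value. Another bond to watch is N5-O1: the computation returns N5-O1 of length 1.25 Å at the path's start, N5-O1 at 1.33 Å at the transition state and N5-O1 at 1.36 Å at the end of the path.

How high is the climb? Gas-phase free energy (low modes after Grimme, at 298 K and 1 atm) is meant, counted from the partners' complex. The source of energies and geometries is a neural network potential, OrbMol v2. The potential approximates ωB97M-V with def2-TZVPD. A small network taught on similar steps at the potential's target DFT level corrected each electronic energy. The calculation arrives at an activation barrier of 21.4 kcal/mol. The blind guess of 14.0 kcal/mol for the barrier lies 7.4 kcal/mol under the calculated value. And where does the step stop? Here you have an 8.1 kcal/mol reaction energy from one end of the path to the other, with the products together as one complex. Only one starting conformer and arrangement of the partners was followed. The drawing leaves out a hydrogen bond from the former H7 to a ring nitrogen, present at the end. The correction enters the electronic energy only, and the thermal terms are the potential's own.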